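Look with me at one small ring, `O=[C:2]1[O:5][CH:7](O)[CH2:1]1`, and at the two ways in which it comes apart. You see a ring of four atoms: the methylene carbon C1, the carbonyl carbon C2, the ring oxygen O5, and C7, which bears a hydroxyl group. A four-membered ring splits into two fragments when two opposite ring bonds go. There are two pairs of opposite bonds, and that is the fork.

On path 1 the reaction is `O=[C:2]1[O:5][CH:7](O)[CH2:1]1>>O[CH:7]=[O:5].O=[C:2]=[CH2:1]`. Here C7-C1 breaks and C2-O5 breaks. What is left over? C1 stays with C2, and C1-C2 rises to a double bond; C7 stays with O5, and C7-O5 rises to a double bond. The fragments are `O=CO` and `C=C=O`.

On path 2 the reaction is `O=[C:2]1[O:5][CH:7](O)[CH2:1]1>>O[CH:7]=[CH2:1].O=[C:2]=[O:5]`. Now the roles of the ring bonds are exchanged: C1-C2 breaks and C7-O5 breaks, while C7-C1 rises to a double bond and C2-O5 rises to a double bond. The fragments are `C=CO` and `O=C=O`.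

In both cases the reacting atoms at the saddle point form a ring of four atoms, the same four each time. That leaves you with open questions. How long are the breaking bonds at each saddle point? How far has their change come? How high is each barrier, counted from the common starting ring? And where do the products lie in energy?

Take the geometry to begin with. The optimised saddle point has 2.23 Å for C7-C1 and 1.67 Å for C2-O5 at the transition state of path 1. For the rival, the corresponding structure has 1.73 Å for C1-C2 and 2.23 Å for C7-O5 at the transition state of path 2. You will notice that each saddle point holds one carbon-carbon bond and one carbon-oxygen bond under change, with the stretched distances distributed in their own way.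

A length alone does not tell you how much bonding remains, and for that you need a second measure. A word on terms: by bond order is meant the Wiberg bond order in the IAO basis, at B3LYP-D3(BJ)/def2-SVP. How far along are the breaking bonds? In the calculation, on average the two breaking bonds stand at 56% of their change in bond order at the transition state of path 1. Then the other side: on average the two breaking bonds stand at 58% of their change in bond order at the transition state of path 2. Where on the path does that place the saddle points? By this measure the transition state is central in both paths.

Now you are ready for energies, and a convention must come with them: unless something else is named, an energy here is an electronic energy at ωB97M-V/def2-TZVP on geometries from B3LYP-D3(BJ)/def2-SVP in the gas phase, and a barrier is counted from the minimum at the reactant end of the path. How high are the two barriers from the common ring? The computed result is that going from path 1 to path 2 lowers the barrier in electronic energy above the minimum at the reactant end of the path at ωB97M-V/def2-TZVP//B3LYP-D3(BJ)/def2-SVP in the gas phase by 11.7 kcal/mol, from 44.8 kcal/mol to 33.1 kcal/mol. The verdict reads: path 2 is favoured over path 1, of the paths computed.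

And the product side? You have two different pairs of fragments, and the reaction energy in electronic energy between the minima at the two ends of the path at ωB97M-V/def2-TZVP//B3LYP-D3(BJ)/def2-SVP in the gas phase on path 1, 10.5 kcal/mol, is higher than that on path 2, -8.7 kcal/mol.

What sets the two saddle points apart, then? Ask one thing at a time. Is it the mean progress of the breaking bonds? Side by side, the mean share of their change in bond order that the two breaking bonds have made at the transition state of path 1, 56%, and that at the transition state of path 2, 58%, are about the same. Is it how evenly the four ring bonds share the change? Here the synchronicity at the transition state of path 2, 0.59, is smaller than that at the transition state of path 1, 0.87. Which of the two breaking bonds carries that unevenness on path 2? Within that saddle point, C7-O5 is further along than C1-C2 at the transition state of path 2.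

One last check you can make for yourself concerns the barriers at the level of the geometries. Path 1 has a barrier of 40.2 kcal/mol in electronic energy above the minimum at the reactant end of the path at B3LYP-D3(BJ)/def2-SVP in the gas phase on path 1. Path 2 has a barrier of 28.3 kcal/mol in electronic energy above the minimum at the reactant end of the path at B3LYP-D3(BJ)/def2-SVP in the gas phase on path 2.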